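One bond has to be made and one broken in `C[BH-:7](C)[O+:4]=[CH:8]C1CCC1>>C[B:7](C)[O:4][CH2:8]C1CCC1`: H7-C8 forms and B7-H7 breaks. As drawn, from left to right, this step is a hydride shift from boron to carbon in the Lewis adduct of a borane and a carbonyl compound. The reactant is one species with two formal charges: B7, with the negative charge, bears two methyl groups, H7 and O4, while O4, with the positive charge, is doubly bonded to C8. Apart from O4, C8 carries one hydrogen and a cyclobutyl group. H7 passes from B7 to C8. C8-O4 drops to a single bond. The product carries no formal charge: B7 has three bonds, to the two methyl groups and O4, and O4 links B7 and C8 through single bonds. C8, a methylene carbon in the product, bears the former H7, a second hydrogen and the cyclobutyl group. The structures are the gas-phase ones throughout, and a solvent model is laid on them in single-point calculations; the zero of every barrier is the reactant at its lowest located minimum; all barriers rest on electronic energies from B3LYP-D3(BJ)/def2-SVP. For this step the calculation gives a barrier of 12.6 kcal/mol in the gas phase and of 15.4 kcal/mol in a conductor-like polarizable continuum model of acetonitrile: the change of medium shifts the barrier by +2.8 kcal/mol. Across the 257 steps counted in this class, the barrier shifts by a median of +2.8 kcal/mol, in eight of ten steps by +2.0 kcal/mol to +3.4 kcal/mol; this step, itself counted, lies within that span. Should a further step of the class come up, the barrier in the gas phase plus 2.8 kcal/mol serves as the estimate of the one in the conductor-like model of acetonitrile; that estimate has a margin of 0.8 kcal/mol, the farthest that the span runs from its median; the margin speaks of the shift alone and leaves open whether the continuum model is right. For the step at hand, 12.6 kcal/mol plus 2.8 kcal/mol gives 15.4 kcal/mol, the very value computed in the conductor-like model of acetonitrile, to the tenth; the barrier in the gas phase, left as it is, lies 2.8 kcal/mol from the value computed in the conductor-like model of acetonitrile.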